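What happens when this molecule closes on itself, and how high is the climb?

Good question, and we can start with what the drawing tells us: `C[C:7](C/[C:9](N)=[C:4](\C)N)=[O:8]>>C[C:7]12C[C:9]1(N)[C:4](C)(N)[O:8]2`. C7 bears a methyl group and a double bond to O8. A single methylene links C7 to C9. C9 bears an amino group and a double bond to C4, and C4 bears a methyl group and an amino group. Comparing the two sides, C9-C7 and C4-O8 are the new bonds, while C9-C4 drops to a single bond and C7-O8 drops to a single bond. The product holds a three-membered ring of C7, C9 and the methylene carbon, fused along C9-C7 to a four-membered ring of C7, C9, C4 and O8.

From these structures the forecaster reasoned that the two amino groups would make the double bond strongly nucleophilic and C7 the electrophile. C9 should reach C7 first, and that should push electron density onto O8 and leave C4 as a cation stabilised by its amino group. O8 would then swing onto C4 to close the four-membered ring. The forecaster judged that closing both double bonds at once would be unfavourable. It expected one transition state with the two bond formations set apart in progress, a path in two stages. The forecaster concluded that the reaction would be endothermic, and that the transition state would be late with C9-C7 largely formed. It reasoned that the small rings being built would weigh on the barrier, and that the amino groups would offer limited relief.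

Now let us turn to the calculation. What follows is electronic energy at B3LYP-D3(BJ)/def2-SVP in the gas phase wherever nothing else is named, with each barrier counted from the minimum at the reactant end of the path. Also, by bond order is meant the Wiberg bond order in the IAO basis, by charge the IAO charge.

Keep your eye on C9-C7 and C4-O8: at 26% of the stretch of the path in which the bonds change the electronic energy at B3LYP-D3(BJ)/def2-SVP in the gas phase is 43.4 kcal/mol above the minimum at the reactant end of the path, with C9-C7 at 1.84 Å (bond order 0.32), C4-O8 at 2.39 Å (0.04).

Where does the transition state lie? The transition state lies at 48% of the stretch of the path in which the bonds change. The climb to it comes out as a barrier of 55.0 kcal/mol in electronic energy above the minimum at the reactant end of the path at B3LYP-D3(BJ)/def2-SVP in the gas phase. Beside that stands a barrier of 52.5 kcal/mol in electronic energy above the minimum at the reactant end of the path at ωB97M-V/def2-TZVP//B3LYP-D3(BJ)/def2-SVP in the gas phase. On the height of the climb, the blind forecast of 45.0 kcal/mol for the barrier in electronic energy above the minimum at the reactant end of the path at B3LYP-D3(BJ)/def2-SVP in the gas phase was 10.0 kcal/mol too low. The blind forecast that the transition state would be late does not hold: judged by how far the bond changes have come, the transition state is central.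

Do the two new bonds change together or one after the other? The forecast that C9-C7 would change before C4-O8 along the path holds: along the path C9-C7 changes before C4-O8. Here are the two marks to compare: C9-C7 reaches half of its change at 36% of the stretch of the path in which the bonds change, and C4-O8 reaches half of its change at 65% of that stretch. The blind forecast that the path would run in two stages does not hold: the path runs in one stage.

Return now to C9-C7 and C4-O8: at 49% of the stretch of the path in which the bonds change the electronic energy at B3LYP-D3(BJ)/def2-SVP in the gas phase is 54.9 kcal/mol above the minimum at the reactant end of the path, with C9-C7 at 1.61 Å (bond order 0.72), C4-O8 at 2.20 Å (0.20). The point at 49% of that stretch is not the path's end: its energy stands 20.8 kcal/mol above the minimum at the product end of the path. The calculation gives a 34.1 kcal/mol reaction energy in electronic energy between the minima at the two ends of the path at B3LYP-D3(BJ)/def2-SVP in the gas phase.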